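Which groups sit on or next to the reacting atoms in `O=c1o[cH:1][cH:5][cH:7][cH:2]1.COC(=O)O[CH:8]=[CH2:3]>>COC(=O)O[C@H:8]1[C@@H:2]2C(=O)O[C@@H:1]([CH:5]=[CH:7]2)[CH2:3]1`?

As drawn, from left to right, this step is a Diels-Alder reaction of a 2-pyrone with an alkene.

In `O=c1[cH:2][cH:7][cH:5][cH:1]o1`, a ring of six members, C1 carries the ring oxygen and C2 stands next to the carbonyl carbon. C5 and C7 lie between these two atoms on the other side of the ring. The alkene `[CH2:3]=[CH:8]OC(=O)OC` is a carbonate. Its C8 carries the carbonate oxygen, the far end of that group holds a methyl group, and C3 is a methylene end.

Which new bonds join the two molecules? Two bonds form. C2-C8 joins the carbon next to the carbonyl carbon to the carbon that carries the carbonate oxygen. C1-C3 joins the carbon on the ring oxygen to the methylene end.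

What happens to the bonds already drawn? No atom loses a neighbour, and the changes are in bond multiplicity alone. C8-C3 drops to a single bond. With the ring drawn as having double bonds at C5-C1 and C2-C7, each of these drops to a single bond, and C7-C5 rises to a double bond.

What does the product look like? In `COC(=O)O[C@@H:8]1[CH2:3][C@@H:1]2[CH:5]=[CH:7][C@H:2]1C(=O)O2`, three bridges of two atoms each link C1 and C2. One bridge is C3 and C8, with the carbonate group on C8. The second is C5 and C7, and the third is the ring oxygen with the carbonyl carbon.

A single level serves throughout, B3LYP-D3(BJ)/def2-SVP in the gas phase, for geometries and harmonic frequencies too; in this class two molecules become one; for both reaction energies the reactant side's energy is taken off the product side's: a difference between the separate, relaxed molecules of the two sides; 298.15 K, every species an ideal gas at 1 atm.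

This step's reaction energy: -26.5 kcal/mol in electronic energy, -7.8 kcal/mol in free energy; the correction is +18.7 kcal/mol.

+15.2 kcal/mol is the entropy term by itself: two freely moving molecules have become one, which trades translation and rotation for vibration; the rest of the correction, +3.5 kcal/mol, is zero-point energy and thermal enthalpy.

For the 22,021 computed steps of whatever class in which two molecules become one, the largest with 28 non-hydrogen atoms, the correction has a median of +18.1 kcal/mol, and four in five lie between +16.1 kcal/mol and +19.7 kcal/mol; for a step whose class is not counted, that gives: electronic reaction energy plus 18.1 kcal/mol, margin 2.0 kcal/mol. That margin comes from the classes counted, most of them cycloadditions, and does not hold for every class: many steps that join two molecules add only about 15 kcal/mol.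

Counting this class alone, 317 steps give a median correction of +18.8 kcal/mol, four in five between +18.1 kcal/mol and +19.5 kcal/mol; this step's own correction lies inside that range.

With the class known, add 18.8 kcal/mol to a further step's electronic reaction energy to get the one in free energy, with a margin of 0.7 kcal/mol, that range's farthest reach from its median; such a margin covers the correction alone and says nothing of how accurate either reaction energy is.

Here the rule by the count of molecules yields -8.4 kcal/mol and the calculation -7.8 kcal/mol: a gap of 0.6 kcal/mol, inside that rule's margin of 2.0 kcal/mol.

The class's rule on this step: -26.5 kcal/mol plus 18.8 kcal/mol gives -7.7 kcal/mol, 0.1 kcal/mol from the computed -7.8 kcal/mol, inside the class's margin of 0.7 kcal/mol; on this step the class's rule is the closer of the two.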